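`CO/[CH:3]=[CH:5]/[CH:4]=[CH:2]/C.N#C/[CH:8]=[CH:1]/Cl`

Notes to self on one cycloaddition, forecast against calculation. On seeing the structures, the forecaster thought of a Diels-Alder addition between a methoxy-substituted diene and a dienophile carrying a cyano group and a chlorine. The drawn structures say this much: C3 bears the methoxy group, C2 bears a methyl group, C8 bears the cyano group and C1 bears the chlorine. Two new bonds close a six-membered ring, namely C2-C8 and C3-C1.

The forecaster reasoned that the methoxy group pushes electrons into the diene while the cyano group pulls them out of the dienophile. It reasoned that this mismatch should make the two new bonds unequal at the saddle point. The forecaster pictured the methoxy-bearing carbon as a developing oxocarbenium-like centre, and it thought that C8 would carry negative character next to the nitrile. The forecaster concluded that C3-C1 should be the shorter of the two new bonds and that C2-C8 should be the longer one. It thought the methyl group on C2 would stretch C2-C8 a little further. For the energy, the forecaster argued that a donor diene and an activated dienophile should give an easy climb. On the position, the forecaster reasoned that the substituents would stabilise a polarised and only partly bonded structure. It also reasoned that even the shorter forming bond should still be well away from its final length, so the saddle point should come early.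

Now the calculation, starting with names: partner A is `C/[CH:2]=[CH:4]/[CH:5]=[CH:3]/OC`, which bears C2, C3, C4 and C5, and partner B is `N#C/[CH:8]=[CH:1]/Cl`, which bears C1 and C8. The reacting atoms form a ring of six atoms at an endo saddle point, which has a single imaginary frequency of 513i cm-1.

Geometry comes next. The optimised saddle point shows C2-C8 measuring 2.19 Å at the transition state. The forecast of 2.55 Å for C2-C8 was 0.36 Å too long. For reference, the finished ring has C2-C8 measuring 1.55 Å at the product end of the path. The other new bond appears as C3-C1 measuring 2.23 Å at the transition state. On that distance, the forecast of 2.02 Å for C3-C1 was 0.21 Å too short. Set side by side, C2-C8 at the transition state, 2.19 Å, is shorter than C3-C1, 2.23 Å.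

Before any bond orders, a convention to keep in mind: the bond orders are of Wiberg's kind, in the IAO basis and the charges are IAO charges, at B3LYP-D3(BJ)/def2-SVP. By that count, C2-C8 has made 39% of its change in bond order at the transition state, and C3-C1 has made 37% of its change in bond order. In the vibration that carries the system over the top, of the stretching of the two forming bonds in the imaginary mode, C2-C8 makes up 48%. Electron flow between the two molecules is worth noting as well: partner A has given up 0.19 e of charge at the transition state. The frontier orbitals point the same way, because the gap from the HOMO of partner A to the LUMO of partner B at B3LYP-D3(BJ)/def2-SVP, 3.6 eV, is smaller than the gap from the HOMO of partner B to the LUMO of partner A at B3LYP-D3(BJ)/def2-SVP, 7.5 eV.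

How high is the climb? The convention for energies: what follows is electronic energy at ωB97M-V/def2-TZVP on geometries from B3LYP-D3(BJ)/def2-SVP in the gas phase wherever nothing else is named, with each barrier counted from the separated molecules. A decomposition is available at the level of the geometry: the 21.5 kcal/mol of electronic energy to distort partner A, the 14.1 kcal/mol of electronic energy to distort partner B and the electronic interaction energy of -21.7 kcal/mol between them add up to the barrier of 13.9 kcal/mol in electronic energy above the separated molecules at B3LYP-D3(BJ)/def2-SVP in the gas phase. The continuum models are quick to note; for instance, going from the gas phase to the SMD (solvation model based on density) continuum model of acetonitrile at B3LYP-D3(BJ)/def2-SVP, in electronic energy, moves the barrier, counted from the separated molecules, by 0.2 kcal/mol, which counts as about the same. The far side of the path is described by a reaction energy in electronic energy between the separate, relaxed molecules of the two sides at ωB97M-V/def2-TZVP//B3LYP-D3(BJ)/def2-SVP in the gas phase that comes to -41.2 kcal/mol. The spread across functionals and basis sets matters for my own calibration: with the saddle point and the minima on both sides kept as optimised at B3LYP-D3(BJ)/def2-SVP, the barrier in electronic energy above the separated molecules in the gas phase comes to 13.9 kcal/mol at B3LYP-D3(BJ)/def2-SVP, 17.5 kcal/mol at B3LYP-D3(BJ)/def2-TZVP, 12.0 kcal/mol at PBE0-D3(BJ)/def2-SVP, 18.0 kcal/mol at ωB97X-D/def2-SVP and 19.6 kcal/mol at ωB97M-V/def2-TZVP. Against the last of these values, the blind forecast of 12.0 kcal/mol for the barrier in electronic energy above the separated molecules at ωB97M-V/def2-TZVP//B3LYP-D3(BJ)/def2-SVP in the gas phase was 7.6 kcal/mol too low.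

What remains is where the saddle point sits along the path. Averaged over both bonds, the two forming bonds have made 38% of their change in bond order on average at the transition state. The blind forecast that the transition state would be early holds: the transition state is early.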